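`CCC[C:8](=[O:2])[C:4](C)(C)[B:6](C)C`

Take nothing on trust and begin with the drawing. C4 carries two methyl groups and B6, and B6 carries two further methyl groups. C8 is the carbonyl carbon: it bears O2 and a propyl chain, and it is joined to C4. The step as drawn is `CCC[C:8](=[O:2])[C:4](C)(C)[B:6](C)C>>CCC[C:8]([O:2][B:6](C)C)=[C:4](C)C`. The step drawn here, read from left to right, is a 1,3-shift of boron from carbon to oxygen in an alpha-boryl ketone. At boron, B6-O2 forms and B6-C4 breaks. C4-C8 rises to a double bond and C8-O2 drops to a single bond.

What should happen first? The forecaster reasoned that a lone pair on O2 would reach toward the empty orbital on boron. The forecaster argued that this contact would be established before B6-C4 had stretched substantially. It concluded that the B6-O2 change would come earlier along the path. The forecaster judged that a strong boron-oxygen bond in place of a boron-carbon bond would make the step distinctly exothermic. That should place the transition state early, with a geometry still resembling the ketone. The forecaster thought the barrier would be kept down by an easily reached bridging geometry and by the absence of any charge separation. The forecaster expected one continuous motion through a single transition state, with no hidden intermediate.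

A sceptic wants the terms settled before any number is allowed in. Here the level is B3LYP-D3(BJ)/def2-SVP in the gas phase, the energies are given in electronic energy and a barrier is counted from the minimum at the reactant end of the path, unless something else is named. The bond orders are of Wiberg's kind, in the IAO basis and the charges are IAO charges.

Where does the transition state lie? The transition state comes at 43% of the stretch of the path in which the bonds change. How far does B6 stand from O2 and from C4 at that point? 43% into the stretch of the path in which the bonds change, the electronic energy at B3LYP-D3(BJ)/def2-SVP in the gas phase stands at 9.6 kcal/mol above the minimum at the reactant end of the path; B6-O2 is 1.56 Å long (bond order 0.72), B6-C4 is 1.93 Å long (0.50).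

And how high is the climb? The calculation gives an 8.5 kcal/mol barrier at ωB97M-V/def2-TZVP//B3LYP-D3(BJ)/def2-SVP in the gas phase, in electronic energy, above the minimum at the reactant end of the path. Beside it stands a 9.6 kcal/mol barrier at B3LYP-D3(BJ)/def2-SVP in the gas phase, in electronic energy, above the minimum at the reactant end of the path. The blind forecast of 11.0 kcal/mol for the barrier in electronic energy above the minimum at the reactant end of the path at B3LYP-D3(BJ)/def2-SVP in the gas phase proved 1.4 kcal/mol too high, which counts as a hit.

Now the position of the transition state: the blind forecast that the transition state would be early does not hold: the two forming and breaking bonds have made 52% of their change in bond order at the transition state, on average: by that measure (under 40% early, over 60% late) it is central; where it lies on the way, in per cent of the stretch, is another measure.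

Which of the two bonds at B6 moves first? The blind forecast that B6-O2 would change before B6-C4 along the path has the numbers leaning in its favour: at the transition state they put B6-O2 ahead, though not by enough on every measure for a firm call.

How many stages does the path have? The forecast that the path would run in one stage holds: the path runs in one stage.

And further along, what is left of B6-C4? 75% into the stretch of the path in which the bonds change, the electronic energy at B3LYP-D3(BJ)/def2-SVP in the gas phase stands at 2.2 kcal/mol below the minimum at the reactant end of the path; B6-O2 is 1.42 Å long (bond order 1.00), B6-C4 is 2.60 Å long (0.07). The point at 75% of that stretch is not the path's end: its energy stands 21.5 kcal/mol above the minimum at the product end of the path. The calculation finds a -23.7 kcal/mol reaction energy at B3LYP-D3(BJ)/def2-SVP in the gas phase, in electronic energy, between the minima at the two ends of the path.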